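Start with the groups, straight off the drawings. In `O=[C:8]=[CH:2]Cl` the carbon C2 carries a chlorine and one hydrogen, and its neighbour C8 carries a doubly bonded oxygen. In `CO[C:5](OC)=[CH2:1]` the carbon C5 carries two methoxy groups, each joined through its oxygen, and its neighbour C1 is a methylene end with two hydrogens. Neither molecule has a ring, and neither has a formal charge. The whole step, labels included: `O=[C:8]=[CH:2]Cl.CO[C:5](OC)=[CH2:1]>>CO[C:5]1(OC)[C:8](=O)[C@H:2](Cl)[CH2:1]1`. The step drawn here, read from left to right, is a [2+2] cycloaddition of a ketene with an alkene to a cyclobutanone.

Note to self on the atoms: four carbons take part, C2 and C8 from the ketene, C5 and C1 from the alkene. Each molecule brings one carbon-carbon double bond to the step, C2-C8 in the ketene and C5-C1 in the alkene. Two bonds form, and each joins one molecule to the other. The new bond C2-C1 links the carbon with the chlorine to the methylene end. The new bond C8-C5 links the carbon with the oxygen to the carbon with the two methoxy groups. C2-C8 drops to a single bond, and C5-C1 drops to a single bond. Every atom of both molecules ends up in the one product, and nothing leaves. The carbon-oxygen double bond on C8, the chlorine on C2 and the methoxy groups on C5 stand on both sides of the arrow.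

The product `CO[C:5]1(OC)[C:8](=O)[C@H:2](Cl)[CH2:1]1` holds a four-membered carbon ring, closed by the two new bonds. In it C8 is a ring carbonyl carbon, C5 is a ring carbon with both methoxy groups, C1 is a ring methylene, and C2 is a ring carbon with chlorine and one hydrogen, a stereocentre drawn as one configuration.

Geometries from B3LYP-D3(BJ)/def2-SVP; on them electronic energies in the gas phase, barriers from the separated molecules. This step's barrier reads 26.2 kcal/mol at B3LYP/def2-SVP and 19.4 kcal/mol at B3LYP-D3(BJ)/def2-SVP, a move by -6.8 kcal/mol. For that change the class's median is -6.1 kcal/mol over 87 steps computed alike; eight of ten lie between -7.0 kcal/mol and -5.3 kcal/mol; this step lies inside that span. For a next step of this class computed alike: add the class's median to the barrier at B3LYP/def2-SVP and allow for 0.9 kcal/mol: in eight of ten or more of these steps the sum lay that near the barrier at B3LYP-D3(BJ)/def2-SVP. This step's own sum, 20.1 kcal/mol, misses its barrier at B3LYP-D3(BJ)/def2-SVP by 0.7 kcal/mol: within the allowance; with nothing added the two barriers lie 6.8 kcal/mol apart; this step is itself among the 87 steps counted.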